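I begin with what the forecaster could see. It had the structures, the bonds that change, the level and the medium. It had no number of the calculation. The reaction in front of it was this: `c1ccc[nH:4][c:6]1=[O:7].CC(C)(C)O[C@:2](Oc1ccccc1)([N@H+:5](Cc1ccc(OCCCN2CCCCC2)cc1)[C@@H]1CCc2ccccc21)[O-:8]>>[C@@H]1([N:5]([C@@:2]([OH:8])(Oc2ccccc2)OC(C)(C)C)Cc2ccc(cc2)OCCCN2CCCCC2)CCc2ccccc12.[c:6]1(cccc[n:4]1)[OH:7]`.

I read the drawing. The pyridone carries H4 on its ring nitrogen N4, and O7 sits on C6. The substrate has a central carbon, C2, with four groups on it: a tert-butoxy group, a phenoxy group, the nitrogen N5 and the oxygen O8. N5 bears H5 and a positive charge. O8 bears a negative charge. Two bonds form, O8-H4 and H5-O7. Two bonds break, N5-H5 and N4-H4.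

As drawn, the step is a proton relay by way of 2-pyridone which converts a zwitterionic tetrahedral adduct into the neutral form.

Now the forecast. The forecaster reasoned that the adjacent charges on N5 and O8 were poorly stabilised in the gas phase. It thought the reactant would be a high-energy, shallow minimum. The forecaster assumed that the relay would need small reorganisation. It reasoned that removing the charge separation would release a great deal of energy. The forecaster concluded that this release should outweigh the cost of forming what it mistook for the less favoured tautomer; in the gas phase the free hydroxypyridine is in fact slightly more stable than the pyridone. It pictured an early saddle point. It guessed a barrier from that picture.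

The forecaster judged O8 to be the strongest base present in the gas phase. It pictured the two transfers as concerted but asynchronous. It expected H4 to sit slightly nearer O8 than N4 in the transition state. The forecaster thought that the transfer of H5 should complete the relay. It guessed a length for O8-H4 and a length for N4-H4 from these thoughts.

I turn to the calculation.

The energies and coordinates were taken from a neural network potential, OrbMol v2.

Throughout, barriers count from the reactant-side minimum, as gas-phase electronic energy; in that minimum the molecules form a single complex.

I take the two sides first. Here the computation shows a reaction energy that comes to 1.8 kcal/mol from one end of the path to the other, the products lying together as one complex. The guess that the step would run downhill did not hold at this level, from complex to complex.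

The saddle point comes next. Its height is an 8.3 kcal/mol barrier. Only one starting arrangement and conformer of the partners was followed.

The blind guess of 3.0 kcal/mol for the barrier lay 5.3 kcal/mol too low.

I look inside the saddle point now.

The bond orders are Wiberg's, computed with GFN2-xTB.

I check the heavy atoms. The saddle point holds C2-O8 with a bond order of 1.07 at the transition state and O7-C6 with a bond order of 1.32.

I go to H5. The reactant has N5-H5 at 1.04 Å at the reactant end. The saddle point shows N5-H5 at 1.20 Å at the saddle point and N5-H5 with a bond order of 0.55. On the far side of that proton it shows H5-O7 at 1.32 Å in the transition structure and H5-O7 with a bond order of 0.33. The product has H5-O7 at 0.99 Å at the end of the path.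

I go to H4. The product has O8-H4 of length 1.00 Å at the path's product end. The saddle point carries O8-H4 with a bond order of 0.66 in the transition structure and O8-H4 at 1.05 Å at the transition state.

The guess of 1.17 Å for O8-H4 came out 0.12 Å too long.

That leaves the ring nitrogen. The reactant has N4-H4 of length 1.04 Å at the reactant end of the path. The saddle point carries N4-H4 with a bond order of 0.19 at the transition state and N4-H4 at 1.53 Å in the transition structure.

The forecast of 1.30 Å for N4-H4 was 0.23 Å too short. The potential imitates ωB97M-V in def2-TZVPD. To match DFT on similar steps, the energy of the saddle point was lowered by three tenths of a kcal/mol. Electronic energies hold no zero-point energy, and a hydrogen moves in this step.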